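`CCC[C:5]#[N+:9][S-:7].c1csc([CH:6]=[CH2:1])n1`

A propyl group sits on C5 of one partner and a thiazole ring on C6 of the other: `CCC[C:5]#[N+:9][S-:7].c1csc([CH:6]=[CH2:1])n1>>CCC[C:5]1=[N:9][S:7][CH2:1][C@@H:6]1c1nccs1`.

The step drawn here, read from left to right, is a 1,3-dipolar cycloaddition of a nitrile sulfide to an alkene.

What are the two molecules? The nitrile sulfide is a chain of three reacting atoms, C5, N9 and S7. C5 is triple-bonded to N9, which carries a formal positive charge, and the terminal S7 carries a formal negative charge. The propyl group is joined to C5 through its methylene end. In the alkene, C6 is double-bonded to C1. C1 is a methylene end with two hydrogens, and C6 bears one hydrogen and the thiazole ring. That ring has five members, among them one sulfur and one nitrogen, and it is joined to C6 through the ring carbon that stands between those two heteroatoms.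

Which bonds change? Two bonds form: C5-C6 and S7-C1. The carbon end of the nitrile sulfide thus bonds to the alkene carbon that holds the thiazole ring, and its sulfur end bonds to the methylene end. C5-N9 drops to a double bond, and C6-C1 drops to a single bond.

What is new in the product? A ring of five atoms now joins C5, N9, S7, C1 and C6, and the formal charges are gone. C5 bears the propyl group and a double bond to N9. S7 links N9 to C1. C6 is a stereocentre, drawn in one configuration, with its hydrogen and the unchanged thiazole ring.

On geometries from B3LYP-D3(BJ)/def2-SVP throughout: electronic energies in the gas phase, with barriers from the complex of the two partners. Counted from the separated molecules this step's barrier at M06-2X/def2-TZVP is 4.8 kcal/mol: the two first bind to a complex 8.1 kcal/mol below them, and it is from that complex that the climb to the saddle point starts; so the barriers here count from it.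

This step's barrier reads 12.9 kcal/mol at M06-2X/def2-TZVP and 11.8 kcal/mol at ωB97M-V/def2-TZVP, a move by -1.1 kcal/mol. That move has a median of -0.9 kcal/mol in its class (667 steps computed alike) and runs from -1.5 kcal/mol to -0.3 kcal/mol in eight of ten: this step lies inside that span. For a next step of this class computed alike: add the class's median to the barrier at M06-2X/def2-TZVP and allow for 0.6 kcal/mol: in eight of ten or more of these steps the sum lay that near the barrier at ωB97M-V/def2-TZVP. On this step itself 12.9 kcal/mol with the median added gives 12.0 kcal/mol, 0.2 kcal/mol from the 11.8 kcal/mol at ωB97M-V/def2-TZVP: within that allowance; with nothing added the two barriers lie 1.1 kcal/mol apart; this step is one of the 667 steps counted.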